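`O=c1o[cH:2][c:1](-c2ccccc2)[cH:9][cH:6]1.CO[C:7]#[CH:3]`

Which bonds have to be made and which broken among C2, C3, C6 and C7 in `O=c1o[cH:2][c:1](-c2ccccc2)[cH:9][cH:6]1.CO[C:7]#[CH:3]>>CO[C:7]1=[CH:3][C@@H:6]2C(=O)O[C@H:2]1[C:1](c1ccccc1)=[CH:9]2`?

The step drawn here, read from left to right, is a Diels-Alder reaction of a 2-pyrone with an alkyne.

Two bonds form, C6-C3 and C2-C7. Each joins a ring carbon of one molecule to an alkyne carbon of the other. No bond breaks outright: every pair of atoms bonded on the left is still bonded on the right.

What are the two molecules on the left? The pyrone `O=c1[cH:6][cH:9][c:1](-c2ccccc2)[cH:2]o1` is a six-membered ring of five carbons and one oxygen, with a carbonyl group beside that oxygen. C2 is the ring carbon bonded to the ring oxygen, and C6 is the ring carbon bonded to the carbonyl carbon. The alkyne `[CH:3]#[C:7]OC` has C3 and C7 as its two triple-bonded carbons.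

What stands at the reacting atoms? C7 bears a methoxy group and C3 a hydrogen. C2 and C6 each bear a hydrogen. The phenyl group stands on C1, the neighbour of C2, and C1 takes no new bond.

What is the molecule on the right? The product `CO[C:7]1=[CH:3][C@H:6]2[CH:9]=[C:1](c3ccccc3)[C@@H:2]1OC2=O` is bridged: C2 and C6 are bridgeheads, drawn as stereocentres, and three bridges of two atoms each link them. One bridge is C7 and C3, one is C1 and C9, and one is the ring oxygen with the carbonyl carbon.

Which drawn bonds change their order? The C3-C7 triple bond drops to a double bond. With the pyrone drawn in alternating bonds, C1-C2 drops to a single bond, C6-C9 drops to a single bond, and C9-C1 rises to a double bond.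

In this class two molecules become one; the level is B3LYP-D3(BJ)/def2-SVP in the gas phase, for geometries and harmonic frequencies too; both reaction energies are taken between the separate, relaxed molecules of the two sides, the reactant side's energy being taken off the product side's; 298.15 K, every species an ideal gas at 1 atm. In electronic energy the reaction energy is -49.0 kcal/mol, in free energy -30.6 kcal/mol: this step's correction comes to +18.4 kcal/mol. Two molecules end as one, so free motion has turned into vibration: the entropy term alone comes to +15.1 kcal/mol; beside the entropy term stands +3.3 kcal/mol of zero-point energy and thermal enthalpy. Taking every class together, over 22,021 computed steps in which two molecules become one, none larger than 28 non-hydrogen atoms, the median correction is +18.1 kcal/mol, four in five from +16.1 kcal/mol to +19.7 kcal/mol; for a step whose class is not counted, that gives: electronic reaction energy plus 18.1 kcal/mol, margin 2.0 kcal/mol. That count is mostly of cycloadditions, though, and a whole class of any kind can lie outside its margin, often at about 15 kcal/mol. In this class by itself 389 steps are counted: a median correction of +18.1 kcal/mol, with four in five from +16.6 kcal/mol to +18.9 kcal/mol; the step told here stands inside that range. To estimate the reaction energy in free energy of a further step of this class, add 18.1 kcal/mol to its electronic reaction energy and allow 1.5 kcal/mol, that range's farthest reach from its median; the margins told here describe the correction's spread, not the reaction energy's accuracy. For this step the coarser estimate is -30.9 kcal/mol, the computed value -30.6 kcal/mol: 0.3 kcal/mol away, inside the coarser rule's margin of 2.0 kcal/mol. The class's rule on this step: -49.0 kcal/mol plus 18.1 kcal/mol gives -30.9 kcal/mol, 0.3 kcal/mol from the computed -30.6 kcal/mol, inside the class's margin of 1.5 kcal/mol; here the two rules come equally near.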